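Look first at what sits on the reacting atoms. In `COC(=O)[CH:6]=[N+:7]=[N-:9]` the carbon C6 bears a methyl ester group and one hydrogen, and it is joined through N7 to the terminal nitrogen N9. In `C[C:8]1=[CH:4]C1` the ring is three-membered; C8 carries a methyl group and C4 a hydrogen. Which bonds have to be made? C6-C8 forms and N9-C4 forms, and the outcome is `COC(=O)[C@H]1N=N[C@H]2C[C@]21C`, a new five-membered ring fused to the three-membered one.

What would you anticipate with no computer at hand? The forecaster mistakenly reasoned that the ester group makes C6 the electrophilic end of the diazo compound, though this carbon in fact remains the nucleophilic end. It thought that the double bond of the small ring, enriched by its methyl group, should be a good partner. The forecaster judged that the methyl group on C8 would resist the new carbon-carbon bond somewhat, but it expected the relief of the small ring to outweigh this. For the reaction energy, the forecaster argued that two sigma bonds would replace two pi systems, and it expected the fused framework and the lost conjugation of the ester to take part of that back.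

Now you need a convention: barriers are counted from the separated molecules; unless something else is named they are given in electronic energy, in the gas phase, at ωB97M-V/def2-TZVP//B3LYP-D3(BJ)/def2-SVP. For this saddle point, a ring of five reacting atoms with the ester carbonyl group s-trans to the C6-N7 double bond, the calculation finds a barrier of 14.0 kcal/mol in electronic energy above the separated molecules at ωB97M-V/def2-TZVP//B3LYP-D3(BJ)/def2-SVP in the gas phase. On the height of the climb, the blind forecast of 12.0 kcal/mol for the barrier in electronic energy above the separated molecules at ωB97M-V/def2-TZVP//B3LYP-D3(BJ)/def2-SVP in the gas phase lies 2.0 kcal/mol under the calculated value and counts as a hit. The blind forecast of -45.0 kcal/mol for the reaction energy in electronic energy between the separate, relaxed molecules of the two sides at ωB97M-V/def2-TZVP//B3LYP-D3(BJ)/def2-SVP in the gas phase lies 10.2 kcal/mol over the calculated value.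

Is that the only number you can call the barrier? Walk through the kinds of energy. With vibrations at rest included, you get a barrier of 15.3 kcal/mol in electronic energy with zero-point energy above the separated molecules at ωB97M-V/def2-TZVP//B3LYP-D3(BJ)/def2-SVP in the gas phase. Next comes a barrier of 14.6 kcal/mol in enthalpy above the separated molecules at ωB97M-V/def2-TZVP//B3LYP-D3(BJ)/def2-SVP in the gas phase. The free energy is a different matter: going from electronic energy to free energy (harmonic, 1 atm) at B3LYP-D3(BJ)/def2-SVP in the gas phase raises the barrier, counted from the separated molecules, by 14.4 kcal/mol. Treating the low modes differently, you obtain a barrier of 28.8 kcal/mol in free energy (low modes after Grimme, 1 atm) above the separated molecules at ωB97M-V/def2-TZVP//B3LYP-D3(BJ)/def2-SVP in the gas phase. What is the standard state for dissolved species? It is a reference concentration of one mole per litre for every species, in place of a reference pressure of one atmosphere. On that footing the computed value is a barrier of 26.5 kcal/mol in free energy (harmonic, 1 M) above the separated molecules at ωB97M-V/def2-TZVP//B3LYP-D3(BJ)/def2-SVP in the gas phase.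

Which level did you ask? With the geometries kept, the barrier in electronic energy above the separated molecules in the gas phase, always with the saddle point and the minima on both sides as optimised at B3LYP-D3(BJ)/def2-SVP, comes to 9.0 kcal/mol at B3LYP-D3(BJ)/def2-SVP, 12.8 kcal/mol at B3LYP-D3(BJ)/def2-TZVP, 15.7 kcal/mol at M06-2X/def2-TZVP, 16.3 kcal/mol at ωB97X-D/def2-TZVP and 14.0 kcal/mol at ωB97M-V/def2-TZVP. Last, the medium: going from the gas phase to a conductor-like polarizable continuum model of toluene at B3LYP-D3(BJ)/def2-SVP, in electronic energy, moves the barrier, counted from the separated molecules, by 0.7 kcal/mol, which counts as about the same, and going from the gas phase to a conductor-like polarizable continuum model of acetonitrile at B3LYP-D3(BJ)/def2-SVP, in electronic energy, raises the barrier, counted from the separated molecules, by 1.2 kcal/mol.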